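The bonds that have to be made and broken in `N#CC[C:5]#[CH:8].C[S:9][OH:3]>>C[S@@:9]([C:5](CC#N)=[CH2:8])=[O:3]` run between C5, C8, S9, O3 and H3. One reactant is a terminal alkyne: C8 is the end carbon of the triple bond and carries one hydrogen, while C5, the inner carbon, carries a methylene group linked to the cyano group. The other reactant is methanesulfenic acid, in which S9 carries a methyl group and O3, and O3 carries H3. The O3-H3 bond breaks and H3 passes to the end carbon, where the C8-H3 bond forms. In the same step S9 attaches to the inner carbon, and the C5-S9 bond forms. What is new in the product is a double bond between C5 and C8, a terminal methylene at C8, and a sulfoxide group at C5, with O3 drawn doubly bonded to S9.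

The numbers of 38 reactions of our own computing, each, as drawn, a syn addition of a sulfenic acid to an alkyne over five centres, giving the vinyl sulfoxide, stand together on a card (a summary in numbers, counted over reactions of one class) of this reaction's class; they all pair ethyne or a terminal alkyne with methanesulfenic acid or another sulfenic acid; their size: 5 to 9 non-hydrogen atoms in all. From member to member of the card the group on the triple bond and the group on the sulfur of a sulfenic acid change. The level is ωB97M-V/def2-TZVP//B3LYP-D3(BJ)/def2-SVP in the gas phase, the energies are electronic, and a barrier counts from the separated molecules. 13.2 kcal/mol is the card's median barrier, and 8.6 kcal/mol to 15.7 kcal/mol holds eight of ten of its barriers. For a member left out, the estimate by the others' median lies 1.9 kcal/mol from its calculated barrier on the mean; it comes within two kcal/mol for 61% of the members. Without this reaction in the count the card's median, its estimate, is 13.2 kcal/mol. The calculation on this reaction itself puts the barrier at 10.6 kcal/mol. That lies inside the span of the card's middle eight tenths. Estimate and calculation lie 2.6 kcal/mol apart, the estimate too high; on the mean the card errs by 1.9 kcal/mol, so this miss is the larger. At the saddle point, C8-H3 measures 1.43 Å to 1.59 Å in eight of ten of the card's reactions, 1.45 Å by the card's estimate and 1.50 Å in the calculation; C5-S9 measures 2.32 Å to 2.42 Å in eight of ten of the card's reactions, 2.38 Å by the card's estimate and 2.34 Å in the calculation; O3-H3 measures 1.08 Å to 1.17 Å in eight of ten of the card's reactions, 1.16 Å by the card's estimate and 1.13 Å in the calculation.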